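`[CH:4]#[N+:3][CH2-:7].c1cc(C[C:5]#[CH:2])co1>>c1cc(C[C:5]2=[CH:2][CH:4]=[N:3][CH2:7]2)co1`

`c1ccc([C:4]#[N+:3][CH2-:7])cc1.c1cc(C[C:5]#[CH:2])co1>>c1ccc([C:4]2=[N:3][CH2:7][C:5](Cc3ccoc3)=[CH:2]2)cc1`

The pair shown is made of two reactions of a single class: each time, from left to right as drawn, a 1,3-dipolar cycloaddition of a nitrile ylide to an alkyne.

The single change between the two reactions is the group on C4: a hydrogen atom in the hydrogen member, a phenyl ring in the phenyl member. On the left-hand side of each reaction stands a nitrile ylide, the three-atom chain C4, N3, C7, with the formal positive charge on N3 and the formal negative charge on the methylene end C7. Beside it stands the same alkyne in both members: C2 carries a hydrogen atom, and C5 carries a methylene group that links it to a furan ring. The right-hand side of each reaction is one molecule with a five-membered ring of C2, C4, N3, C7 and C5, and it carries no formal charges. Two bonds form, C4-C2 and C7-C5, and no bond breaks. C2-C5 is a triple bond on the left and a double bond on the right. The triple bond of the ylide is likewise drawn as a double bond in the ring. Around the ring, C2 stands between C4 and C5 on one side, and N3 and C7 stand between them on the other. On both sides of each reaction, the changed group sits directly on C4, an atom whose bonds change. On the left C4 is an end of the ylide chain; on the right it is a ring atom bonded to C2 and N3, and the phenyl ring of the phenyl member stands outside the five-membered ring.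

Both reaction energies are defined alike: the difference between the separate, relaxed molecules of the two sides, with the left-hand side subtracted; the reaction energies compared come from the single level B3LYP-D3(BJ)/def2-SVP, for the gas phase; lower means further towards the negative; at 1.0 kcal/mol or less apart, two reaction energies are too close to call; reactants and products keep the structures optimised at B3LYP-D3(BJ)/def2-SVP, where their harmonic frequencies are computed as well; in the zero-point-corrected energy each molecule's electronic energy is raised by the zero-point energy of its harmonic vibrations. In electronic energy the reaction energy of the hydrogen member is -93.9 kcal/mol and that of the phenyl member -95.0 kcal/mol; the phenyl member's reaction energy is the lower of the two, by 1.1 kcal/mol. The reaction energies in the zero-point-corrected energy are -87.4 kcal/mol (the hydrogen member) and -89.3 kcal/mol (the phenyl member): the phenyl member is lower in reaction energy by 1.9 kcal/mol. Run the phenyl member's reaction forwards and the hydrogen member's backwards, on paper: the energy of that exchange is the phenyl member's reaction energy less the hydrogen member's. As the kind of energy changes, the hydrogen member's reaction energy shifts by +6.5 kcal/mol, the phenyl member's by +5.7 kcal/mol: the difference goes from -1.1 kcal/mol to -1.9 kcal/mol, a change of 0.8 kcal/mol. From 305 reactions of this class 330 pairs were formed and counted: by size, reaction energies shift by 5.7 kcal/mol in the median and differences change by 0.1 kcal/mol; eight in ten differences change by no more than 0.5 kcal/mol; 193 pairs can be ranked in electronic energy, and in the zero-point-corrected energy the ranking is unchanged in 187, reversed in none and lost, as too close, in 6; the pairs counted for the class include this pair. Looking ahead to the next pair of this class, estimate the difference in the zero-point-corrected energy by the one in electronic energy; eight times out of ten the two lie within 0.5 kcal/mol; in 187 of the 193 ranked pairs the lower member stays the same; one reaction energy alone shifts by 5.7 kcal/mol in the median, at least double the 0.1 kcal/mol of a difference; what is measured is the change of the kind of energy, not the error of the harmonic treatment. This pair's own difference changes by 0.8 kcal/mol between the two settings, outside the rule's 0.5 kcal/mol; the ranking is the same both times: the phenyl member lies lower in electronic energy and in the zero-point-corrected energy.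

How often such an estimate holds was counted on some computed cases of the class; for further cases it may hold less often.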